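`CC[C:9](C)=[N+:3]=[N-:2].COC(=O)CC[C:1]#[CH:8]`

I start with what is drawn. C9 carries an ethyl group and a methyl group, and it is the carbon end of the diazo unit. N2 is the nitrogen at the other end of that unit. C8 is the terminal alkyne carbon and still holds its hydrogen. C1 is the internal alkyne carbon, and two methylene groups link it to the methyl ester. Here is the step: `CC[C:9](C)=[N+:3]=[N-:2].COC(=O)CC[C:1]#[CH:8]>>CC[C@:9]1(C)[N:3]=[N:2][CH:8]=[C:1]1CCC(=O)OC`.

As drawn, from left to right, this step is a 1,3-dipolar cycloaddition of a diazo compound to an alkyne.

Two bonds must form, C9-C1 and N2-C8. C9-N3 drops to a single bond. C1-C8 drops to a double bond. The product holds a five-membered ring of C9, N3, N2, C8 and C1, and C9 is a quaternary ring carbon.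

How hard should this be? A blind forecaster reasoned that the alkyne was essentially unactivated. It thought the ester, two methylenes from C1, would pull only weakly. The forecaster expected extra demand from joining the substituted C9 to the substituted C1. It reasoned that alkyl groups on C9 would make the dipole more reactive. The forecaster judged that this would partly compensate. For the energy of the whole step, the forecaster reasoned that two pi bonds would become two sigma bonds. It expected the loaded diazo group to make the step run downhill. It thought the quaternary ring carbon would temper the gain.

Now I need numbers, so I fix the convention: unless something else is named, an energy here is an electronic energy at ωB97M-V/def2-TZVP on geometries from B3LYP-D3(BJ)/def2-SVP in the gas phase and a barrier is counted from the separated molecules. The calculation finds a barrier that comes to 11.7 kcal/mol above the separated molecules, in electronic energy at ωB97M-V/def2-TZVP//B3LYP-D3(BJ)/def2-SVP in the gas phase. On the height of this climb, the blind forecast of 21.0 kcal/mol for the barrier in electronic energy above the separated molecules at ωB97M-V/def2-TZVP//B3LYP-D3(BJ)/def2-SVP in the gas phase was 9.3 kcal/mol too high.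

I move through the kinds of energy in turn. I write down a barrier that comes to 12.9 kcal/mol above the separated molecules, in electronic energy with zero-point energy at ωB97M-V/def2-TZVP//B3LYP-D3(BJ)/def2-SVP in the gas phase.

The enthalpy of activation is the heat content of the saddle point minus that of the separated molecules, with vibrational and thermal terms counted in. For that kind I note a barrier that comes to 12.2 kcal/mol above the separated molecules, in enthalpy at ωB97M-V/def2-TZVP//B3LYP-D3(BJ)/def2-SVP in the gas phase.

The harmonic treatment of free energy yields a barrier that comes to 26.6 kcal/mol above the separated molecules, in free energy (harmonic, 1 atm) at ωB97M-V/def2-TZVP//B3LYP-D3(BJ)/def2-SVP in the gas phase. Treating the low modes separately, I arrive at a barrier that comes to 27.1 kcal/mol above the separated molecules, in free energy (low modes after Grimme, 1 atm) at ωB97M-V/def2-TZVP//B3LYP-D3(BJ)/def2-SVP in the gas phase.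

The standard state is my last move. The harmonic figure becomes a barrier that comes to 24.7 kcal/mol above the separated molecules, in free energy (harmonic, 1 M) at ωB97M-V/def2-TZVP//B3LYP-D3(BJ)/def2-SVP in the gas phase. With the low modes after Grimme, I stop at a barrier that comes to 25.3 kcal/mol above the separated molecules, in free energy (low modes after Grimme, 1 M) at ωB97M-V/def2-TZVP//B3LYP-D3(BJ)/def2-SVP in the gas phase.

Where does the step lead? The path ends with a -56.4 kcal/mol reaction energy between the minima at the two ends of the path, in electronic energy at ωB97M-V/def2-TZVP//B3LYP-D3(BJ)/def2-SVP in the gas phase. A second figure is a -51.5 kcal/mol reaction energy between the minima at the two ends of the path, in electronic energy at B3LYP-D3(BJ)/def2-SVP in the gas phase. A third is a -61.8 kcal/mol reaction energy between the separate, relaxed molecules of the two sides, in electronic energy at ωB97M-V/def2-TZVP//B3LYP-D3(BJ)/def2-SVP in the gas phase. The blind forecast of -42.0 kcal/mol for the reaction energy in electronic energy between the separate, relaxed molecules of the two sides at ωB97M-V/def2-TZVP//B3LYP-D3(BJ)/def2-SVP in the gas phase was 19.8 kcal/mol too high.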